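Bonds first, on the drawing `CC[C:8](=[O:5])/[CH:7]=[C:9](/C)[O:1][C:3](=O)OC>>CC/[C:8]([O:5][C:3](=O)OC)=[CH:7]/[C:9](C)=[O:1]`: O5-C3 forms and O1-C3 breaks, and C3, the carbonyl carbon of a methyl carbonate group, moves from one oxygen to the other. The starting material is an enol carbonate of a diketone. O1 is the enol oxygen on C9, and C9 also bears a methyl group. C9 is double-bonded to C7, a carbon with a single hydrogen. C7 is joined to C8, the ketone carbon, which bears an ethyl group and holds O5 as its carbonyl oxygen. The two oxygens are linked through the three carbons C8, C7 and C9. C3 bears a doubly bonded oxygen and a methoxy group. Along that carbon chain the double bonds shift: C9-O1 rises to a double bond, C7-C9 drops to a single bond, C8-C7 rises to a double bond and O5-C8 drops to a single bond. The product is again an enol carbonate, now with the enol oxygen O5 on C8 beside the ethyl group and a ketone at C9 beside the methyl group.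

This reaction's class has a card (the numbers of one class's reactions, counted together), which rests on 34 reactions of our own computing; each is, as drawn, a 1,5-shift of an acyl group between the two oxygens of an enol ester of a 1,3-dicarbonyl compound; they all start from an enol ester, carbonate, thiocarbonate or carbamate formed at the acetyl group of a 1,3-diketone or the formyl group of a 3-oxoaldehyde. Measured from the minimum at the reactant end of the path, every barrier here is an electronic energy at ωB97M-V/def2-TZVP//B3LYP-D3(BJ)/def2-SVP in the gas phase. Eight of ten barriers of the card lie between 13.8 kcal/mol and 17.5 kcal/mol; the median is 14.8 kcal/mol. On its own members, one left out at a time, the card's estimate errs by 1.5 kcal/mol on the mean and stays within two kcal/mol for 71% of them. Without this reaction in the count the card's median, its estimate, is 14.8 kcal/mol. For this reaction the calculation gives a barrier of 17.0 kcal/mol. This barrier lies inside the span in which eight of ten of the card's barriers lie. The estimate stands 2.2 kcal/mol too low, which is larger than the 1.5 kcal/mol that the card errs by on the mean. At the saddle point, O5-C3: between 1.71 Å and 1.79 Å in eight of ten of the card's reactions, 1.76 Å by the card's estimate, 1.71 Å in the calculation; O1-C3: between 1.70 Å and 1.80 Å in eight of ten of the card's reactions, 1.76 Å by the card's estimate, 1.71 Å in the calculation.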